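A: The bonds to name come straight off this drawing: `C[C@H:8]1[CH:6]=[C:4](c2ccncc2)[O:9]1>>C/[CH:8]=[CH:6]/[C:4](c1ccncc1)=[O:9]`. O9-C8 breaks. O9-C4 rises to a double bond, C6-C8 rises to a double bond, and C4-C6 drops to a single bond.

B: Does any bond form between atoms that were apart?

A: None does. The other three changes are changes of bond order between atoms already joined. The four-membered ring holds O9, C8, C6 and C4, with the methyl group on C8 and the pyridine ring on C4.

B: What class of step are we looking at?

A: As drawn, from left to right, this step is a four-electron ring opening of a 2H-oxete.

B: At what level was the geometry found?

A: The saddle point and the minima on both sides were optimised at B3LYP-D3(BJ)/def2-SVP, in gas phase. Every other level is a single point on those geometries.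

B: Then two questions are open. How high does the saddle point stand above the reactant, and how far does that number differ from one level to the next?

A: Start at the geometry's own level. For this step, energies are given in electronic energy at B3LYP-D3(BJ)/def2-SVP in the gas phase, unless something else is named, and a barrier is counted from the reactant at its lowest located minimum. The calculation gives a barrier in electronic energy above the reactant at its lowest located minimum at B3LYP-D3(BJ)/def2-SVP in the gas phase that comes to 23.2 kcal/mol.

B: And what separates the two sides of the step?

A: The step comes with a -25.6 kcal/mol reaction energy in electronic energy between the separate, relaxed molecules of the two sides at B3LYP-D3(BJ)/def2-SVP in the gas phase.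

B: Now take the dispersion term away. What does B3LYP/def2-SVP give?

A: On those same geometries there is a barrier in electronic energy above the reactant at its lowest located minimum at B3LYP/def2-SVP//B3LYP-D3(BJ)/def2-SVP in the gas phase that comes to 23.7 kcal/mol. With it comes a -25.0 kcal/mol reaction energy in electronic energy between the separate, relaxed molecules of the two sides at B3LYP/def2-SVP//B3LYP-D3(BJ)/def2-SVP in the gas phase. At B3LYP-D3(BJ)/def2-SVP, in electronic energy, the D3(BJ) dispersion term moves the barrier, counted from the reactant at its lowest located minimum, by 0.5 kcal/mol, which counts as about the same.

B: Next basis set: what about B3LYP/6-31G(d)?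

A: On the same geometries the calculation yields a barrier in electronic energy above the reactant at its lowest located minimum at B3LYP/6-31G(d)//B3LYP-D3(BJ)/def2-SVP in the gas phase that comes to 23.3 kcal/mol. Alongside stands a -24.9 kcal/mol reaction energy in electronic energy between the separate, relaxed molecules of the two sides at B3LYP/6-31G(d)//B3LYP-D3(BJ)/def2-SVP in the gas phase. Going from B3LYP-D3(BJ)/def2-SVP to B3LYP/6-31G(d)//B3LYP-D3(BJ)/def2-SVP, in electronic energy in the gas phase, moves the barrier, counted from the reactant at its lowest located minimum, by 0.0 kcal/mol, which counts as about the same.

B: And on those same geometries, what does M06-2X/6-31G(d) give?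

A: That level brings a barrier in electronic energy above the reactant at its lowest located minimum at M06-2X/6-31G(d)//B3LYP-D3(BJ)/def2-SVP in the gas phase that comes to 29.7 kcal/mol. For the two sides of the step there is a -21.5 kcal/mol reaction energy in electronic energy between the separate, relaxed molecules of the two sides at M06-2X/6-31G(d)//B3LYP-D3(BJ)/def2-SVP in the gas phase. Going from B3LYP-D3(BJ)/def2-SVP to M06-2X/6-31G(d)//B3LYP-D3(BJ)/def2-SVP, in electronic energy in the gas phase, raises the barrier, counted from the reactant at its lowest located minimum, by 6.5 kcal/mol.

B: And what does ωB97M-V/def2-TZVP give on those same geometries?

A: Here, on the same geometries, stands a barrier in electronic energy above the reactant at its lowest located minimum at ωB97M-V/def2-TZVP//B3LYP-D3(BJ)/def2-SVP in the gas phase that comes to 25.8 kcal/mol. Its partner for the two sides is a -22.0 kcal/mol reaction energy in electronic energy between the separate, relaxed molecules of the two sides at ωB97M-V/def2-TZVP//B3LYP-D3(BJ)/def2-SVP in the gas phase. Going from B3LYP-D3(BJ)/def2-SVP to ωB97M-V/def2-TZVP//B3LYP-D3(BJ)/def2-SVP, in electronic energy in the gas phase, raises the barrier, counted from the reactant at its lowest located minimum, by 2.6 kcal/mol.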